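`c1ccc([N-:1][N+:2]#[CH:8])cc1.C[C:3]#[C:9]C=O`

Five atoms make up the ring in which the bonds of this step change: N1, N2 and C8 in one molecule, C3 and C9 in the other. The reaction as drawn is `c1ccc([N-:1][N+:2]#[CH:8])cc1.C[C:3]#[C:9]C=O>>C[c:3]1[n:1](-c2ccccc2)[n:2][cH:8][c:9]1C=O`. As drawn, from left to right, this step is a 1,3-dipolar cycloaddition of a nitrile imine to an alkyne.

In the left-hand molecule, N1 carries the phenyl group and a formal negative charge. Its neighbour N2 carries a formal positive charge and is joined by a triple bond to C8, which bears a hydrogen. The second molecule is a short chain: C3 bears the methyl group, C9 bears the aldehyde group, and a triple bond links C3 to C9. N1, N2 and C8 form a row of three atoms, and C3 and C9 a row of two. Two bonds form, C8-C9 and N1-C3. Each joins an end of the row of three to an end of the row of two, so a ring closes. In the product drawn on the right, that ring holds all five atoms, with the phenyl group still on N1, the methyl group on C3, the aldehyde group on C9 and the hydrogen on C8. The phenyl ring stands outside the ring of five.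

What the drawing leaves open is the energy and the position of the saddle point on the way to that ring. What follows is electronic energy at B3LYP-D3(BJ)/def2-SVP in the gas phase, with each barrier counted from the complex of the two partners, wherever nothing else is named. For the bonds, bond orders are Wiberg bond orders in the IAO basis.

Where does the transition state lie? The transition state comes at 22% of the stretch of the path in which the bonds change. How high does it stand? The climb comes to a barrier of 9.6 kcal/mol above the complex of the two partners, in electronic energy at B3LYP-D3(BJ)/def2-SVP in the gas phase. Beside it stands a barrier of 11.2 kcal/mol above the complex of the two partners, in electronic energy at ωB97M-V/def2-TZVP//B3LYP-D3(BJ)/def2-SVP in the gas phase. How far have the two forming bonds changed at the transition state? The two forming bonds have made 16% of their change in bond order at the transition state, on average: by that measure (under 40% early, over 60% late) it is early; where it lies on the way, in per cent of the stretch, is another measure. Along the path the bonds change in one stage.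

Along the path, the pairs to watch are C8 with C9 and N1 with C3, the atoms of the two new bonds. At 25% of the stretch of the path in which the bonds change, the electronic energy at B3LYP-D3(BJ)/def2-SVP in the gas phase is 9.4 kcal/mol above the complex of the two partners, with C8-C9 at 2.25 Å (bond order 0.26), N1-C3 at 2.37 Å (0.22). Those same pairs, C8 with C9 and N1 with C3, are read again at the close of the stretch. At 100% of that stretch the energy is -75.5 kcal/mol, with C8-C9 at 1.43 Å (bond order 1.24), N1-C3 at 1.46 Å (1.16). The path goes on beyond the point at 100% of that stretch: the energy there is still 27.7 kcal/mol above the minimum at the product end of the path. The step has a reaction energy that comes to -103.2 kcal/mol between the minima at the two ends of the path, in electronic energy at B3LYP-D3(BJ)/def2-SVP in the gas phase.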